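`C#C[C@H]1[N:2](C)[CH2:7]1`

Question: how high is the barrier for moving H7 from C7 to N2 in `C#C[C@@H]1CN1C`, and by how much does that number move when the level of theory is changed?

Read the structures as drawn. The reactant, with labels `C#C[C@H]1[N:2](C)[CH2:7]1`, is a saturated ring of three atoms: N2, C7 and a stereogenic carbon. N2 bears a methyl group. The stereogenic carbon bears an ethynyl group and sits next to both reacting atoms. C7 is a methylene carbon, bonded directly to N2, and H7 is one of its hydrogens. In the product, `C#C[C@H]1[NH+:2](C)[CH-:7]1`, the former H7 stands on N2. Nitrogen then carries a formal positive charge, while C7 keeps one hydrogen and carries a formal negative charge. The two charges sit on neighbouring ring atoms, and the ring itself stays closed.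

Two bonds change in this step. C7-H7 breaks and N2-H7 forms. N2 and C7 are already bonded, so at the saddle point the reacting atoms N2, H7 and C7 form a ring of three atoms.

What does it cost to carry a hydrogen across a bond between neighbours, and what is the energy of the charge-separated product against the reactant? On conventions, energies are given in electronic energy at B3LYP-D3(BJ)/def2-SVP in the gas phase, unless something else is named, and a barrier is counted from the minimum at the reactant end of the path. At the level of the geometries, the calculation gives a 69.7 kcal/mol barrier in electronic energy above the minimum at the reactant end of the path at B3LYP-D3(BJ)/def2-SVP in the gas phase. For the product it gives a reaction energy of 52.2 kcal/mol in electronic energy between the minima at the two ends of the path at B3LYP-D3(BJ)/def2-SVP in the gas phase.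

How much of this depends on the level? Start with the same functional, taken with and without its dispersion term: at B3LYP-D3(BJ)/def2-SVP, in electronic energy, the D3(BJ) dispersion term moves the barrier, counted from the minimum at the reactant end of the path, by 0.4 kcal/mol, which counts as about the same. Next comes a change of both functional and basis set: going from B3LYP-D3(BJ)/def2-SVP to M06-2X/def2-TZVP//B3LYP-D3(BJ)/def2-SVP, in electronic energy in the gas phase, moves the barrier, counted from the minimum at the reactant end of the path, by 0.9 kcal/mol, which counts as about the same. For the product that level gives a reaction energy of 50.8 kcal/mol in electronic energy between the minima at the two ends of the path at M06-2X/def2-TZVP//B3LYP-D3(BJ)/def2-SVP in the gas phase. Then the third functional, with the same basis set as the second: going from B3LYP-D3(BJ)/def2-SVP to ωB97M-V/def2-TZVP//B3LYP-D3(BJ)/def2-SVP, in electronic energy in the gas phase, lowers the barrier, counted from the minimum at the reactant end of the path, by 1.2 kcal/mol. Its value for the product is a reaction energy of 50.0 kcal/mol in electronic energy between the minima at the two ends of the path at ωB97M-V/def2-TZVP//B3LYP-D3(BJ)/def2-SVP in the gas phase. Set side by side for the answer, with the saddle point and the minima on both sides kept as optimised at B3LYP-D3(BJ)/def2-SVP, the barrier in electronic energy above the minimum at the reactant end of the path in the gas phase comes to 70.1 kcal/mol at B3LYP/def2-SVP, 70.6 kcal/mol at M06-2X/def2-TZVP, 68.5 kcal/mol at ωB97M-V/def2-TZVP and 69.7 kcal/mol at B3LYP-D3(BJ)/def2-SVP.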